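`COC[C:9](=[CH2:8])[CH2:5][S@+:4](C)[CH2-:1]>>COC[C:9]([CH2:8][CH2:1][S:4]C)=[CH2:5]`

`CC(C)C[C:9](=[CH2:8])[CH2:5][S@@+:4](C)[CH2-:1]>>CC(C)C[C:9]([CH2:8][CH2:1][S:4]C)=[CH2:5]`

The two reactions shown share their class: either one, taken from left to right as drawn, is a [2,3]-sigmatropic rearrangement of an allylic sulfonium or ammonium ylide.

Both reactions share one core of labelled atoms: S4 carries a methyl group and the methylene carbon C1, and an allyl frame runs through C5, C9 and C8, with a substituent on C9. The methoxymethyl member and the isobutyl member use the same labels for these atoms, and their bond changes can be told once for the two. On the left-hand side of each stands a single molecule, a sulfonium ylide: S4 has a formal positive charge, C1 a formal negative charge, S4 is bonded to C5, and C9 has a double bond to the terminal methylene C8. On the right-hand side stands a single neutral molecule, a sulfide whose chain runs from S4 through C1 and C8 to C9, with C5 as the terminal methylene. The C8-C1 bond is new on the right. The C5-S4 bond is gone. C9-C5 rises to a double bond, and C8-C9 drops to a single bond. The one changed group is the substituent: methoxymethyl in the methoxymethyl member, isobutyl in the isobutyl member. On both sides it stands directly on C9, an atom whose bonds change.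

One definition serves both members: right-hand side less left-hand side, taken between the reactant and the product, each at its lowest located minimum; lower means more negative or less positive, and a lower member is named only where the two differ by more than 1.0 kcal/mol; reactants and products keep the structures optimised at B3LYP-D3(BJ)/def2-SVP, at whichever level their energy is computed; what is compared throughout is the electronic reaction energy in the gas phase. Taken at M06-2X/def2-TZVP, the reaction energy is -55.2 kcal/mol in the methoxymethyl member's case and -53.5 kcal/mol in the isobutyl member's; the difference comes to 1.7 kcal/mol, and the lower value belongs to the methoxymethyl member. The methoxymethyl member's reaction energy at ωB97M-V/def2-TZVP amounts to -55.4 kcal/mol, the isobutyl member's to -54.2 kcal/mol; the difference comes to 1.2 kcal/mol, and the lower value belongs to the methoxymethyl member. The difference, the isobutyl member's reaction energy less the methoxymethyl member's, is what a formal exchange would cost or give: the isobutyl member's reaction forwards together with the methoxymethyl member's backwards. Between M06-2X/def2-TZVP and ωB97M-V/def2-TZVP the shifts in reaction energy are -0.2 kcal/mol for the methoxymethyl member, -0.7 kcal/mol for the isobutyl member; the difference between the two changes by 0.5 kcal/mol, from +1.7 kcal/mol to +1.2 kcal/mol. In this class, where 32 pairs of 41 reactions are counted, a reaction energy shifts by 0.9 kcal/mol in the median, a difference by 0.3 kcal/mol (sizes only); eight in ten differences change by 0.7 kcal/mol at most; ranking is possible at M06-2X/def2-TZVP for 14 pairs: at ωB97M-V/def2-TZVP the ranking comes out the same in 14, opposite in none, too close to call in none; this pair was itself counted for the class. For a pair of the class that was not counted, the difference at ωB97M-V/def2-TZVP can be put equal to the one at M06-2X/def2-TZVP, a rule that is off by 0.7 kcal/mol or less eight times out of ten; the ranking is kept in 14 of 14 ranked pairs; for a single reaction energy the median shift is 0.9 kcal/mol: at least twice a difference's 0.3 kcal/mol; agreement between the two settings is counted; the accuracy of either level is a separate matter. Carried over unchanged, this pair's difference would be off by 0.5 kcal/mol, within the 0.7 kcal/mol allowed; at M06-2X/def2-TZVP as at ωB97M-V/def2-TZVP, the lower reaction energy belongs to the methoxymethyl member.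

How often such an estimate holds was counted on some computed cases of the class; for further cases it may hold less often.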